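Reactant end of the path, where no bond has started to change yet; the step as drawn is `CCC[C:1](=[O:8])/[CH:4]=[CH:3]\[O:9][SiH3:7]>>CCC/[C:1]([O:8][SiH3:7])=[CH:4]/[CH:3]=[O:9]`. As drawn, from left to right, this step is a 1,5-shift of a silyl group between the two oxygens of a silyl enol ether of a 1,3-dicarbonyl compound.

Left-hand molecule, read atom by atom. C1 is a ketone carbon: it carries the double-bonded O8, a straight propyl chain and C4. C4 and C3 are joined by a carbon-carbon double bond, and each of the two carries one hydrogen. C3 also holds O9, and O9 holds the silyl group through Si7, which carries three hydrogens and nothing else. As drawn, C1 and O9 sit cis across the C4-C3 double bond. O8 has one neighbour, C1.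

Right-hand molecule. Si7 now sits on O8, with the same three hydrogens. O9 is the oxygen of an aldehyde at C3, and C3 keeps its hydrogen. C1 keeps the propyl chain and now carries O8 as a silyl ether oxygen. As drawn, O8 and C3 sit cis across the C1-C4 double bond.

Bond by bond: O8-Si7 forms and O9-Si7 breaks. Those are the two bonds drawn as made or lost. Between the two oxygens the drawing swaps single and double: C1-C4 rises to a double bond, C3-O9 rises to a double bond, O8-C1 drops to a single bond, and C4-C3 drops to a single bond.

What to keep in mind about the reacting atoms: Si7 travels from O9 to O8 along the chain O9, C3, C4, C1, O8, five atoms from end to end. The two oxygens differ in what stands next to them: the carbon of O8 bears the propyl chain, the carbon of O9 bears a hydrogen. The carbon backbone from C1 to C3 carries that chain and two hydrogens, and no other group. Both sides hold the same atoms, so the step turns one isomer into the other.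

Counted from the minimum at the reactant end of the path, the energies are electronic, at B3LYP-D3(BJ)/def2-SVP in the gas phase; how far a bond has come is measured by the share made of its change in Wiberg bond order from end to end of the path. This step's barrier is 5.8 kcal/mol and its reaction energy +0.5 kcal/mol. The saddle point has O8-Si7 at 1.90 Å (bond order 0.47) and O9-Si7 at 1.91 Å (bond order 0.47). 50%: so far, on the mean, the two forming and breaking bonds have come at the saddle point; over 49 steps of the class, computed alike, the median is 50%, and the middle eight tenths run from 49% to 50%: this step lies at the upper edge of that span, within a point of its end. Of these steps the half with a reaction energy of +0.7 kcal/mol or under has its saddle points at a median of 50%, the other half at 50%: within a point of each other: in this class the two halves do not part; this step is of the less uphill half. Its class beside two others computed alike, in the order of their median reaction energies; each gives that median and the median of how far the bonds have come at the saddle points: a 1,3-dipolar cycloaddition of a nitrile sulfide to a nitrile, 61 steps: -51.8 kcal/mol, 19%; a Chapman rearrangement, 144 steps: -18.8 kcal/mol, 46%; this step's class, 49 steps: +0.7 kcal/mol, 50%. On a next step of this step's class allow for one point to either side of the class's median: eight of ten or more of its steps lie within that.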